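How high is the barrier of the step `O=C1CC[N+:1](=[CH2:5])[N-:4]1.CCCC[C:9]#[CH:7]>>CCCC[C:9]1=[CH:7][N:4]2C(=O)CC[N:1]2[CH2:5]1`, and which figures can be quoted for it?

In the five-membered ring of `[CH2:5]=[N+:1]1CCC(=O)[N-:4]1`, N4 bears a formal negative charge and is bonded to the carbonyl carbon. N1 bears the formal positive charge and is double-bonded to the methylene carbon C5. In `[CH:7]#[C:9]CCCC`, C7 is the terminal alkyne carbon, and C9 carries the butyl chain. Two bonds form, C5-C9 and N4-C7. C5-N1 drops to a single bond, and the triple bond C9-C7 becomes a double bond.

As drawn, from left to right, this step is a 1,3-dipolar cycloaddition of an azomethine imine to an alkyne.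

The forecaster reasoned that the carbonyl group would pull charge away from N4 and keep the dipole from being overly reactive. The forecaster assumed that a dipole of this class would not be especially stabilised. The forecaster judged that the linear triple bond would have to bend on the way to the saddle point, and that this would add to the barrier. For the whole step, the forecaster reasoned that two pi bonds would be traded for two sigma bonds, and that the charge separation of the dipole would vanish. It concluded that the product should lie below the reactants.

A figure needs a convention: unless something else is named, an energy here is an electronic energy at ωB97M-V/def2-TZVP on geometries from B3LYP-D3(BJ)/def2-SVP in the gas phase and a barrier is counted from the separated molecules. The calculation arrives at an 11.5 kcal/mol barrier at ωB97M-V/def2-TZVP//B3LYP-D3(BJ)/def2-SVP in the gas phase, in electronic energy, above the separated molecules. As for the height of that barrier, the blind forecast of 15.0 kcal/mol for the barrier in electronic energy above the separated molecules at ωB97M-V/def2-TZVP//B3LYP-D3(BJ)/def2-SVP in the gas phase proved 3.5 kcal/mol too high.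

The same structures can be taken to other levels of theory. Keeping the structures of the saddle point and of the minima on both sides as B3LYP-D3(BJ)/def2-SVP gave them, the barrier in electronic energy above the separated molecules in the gas phase is 7.6 kcal/mol at B3LYP-D3(BJ)/def2-SVP, 11.5 kcal/mol at B3LYP-D3(BJ)/def2-TZVP, 10.9 kcal/mol at M06-2X/6-311+G(d,p) and 11.5 kcal/mol at ωB97M-V/def2-TZVP. Within one functional, going from B3LYP-D3(BJ)/def2-SVP to B3LYP-D3(BJ)/def2-TZVP//B3LYP-D3(BJ)/def2-SVP, in electronic energy in the gas phase, raises the barrier, counted from the separated molecules, by 3.9 kcal/mol. With another functional and basis set, going from B3LYP-D3(BJ)/def2-SVP to M06-2X/6-311+G(d,p)//B3LYP-D3(BJ)/def2-SVP, in electronic energy in the gas phase, raises the barrier, counted from the separated molecules, by 3.3 kcal/mol.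

The step leads on to the product. The path ends with a -52.8 kcal/mol reaction energy at ωB97M-V/def2-TZVP//B3LYP-D3(BJ)/def2-SVP in the gas phase, in electronic energy, between the minima at the two ends of the path. The level of the geometries gives a -53.9 kcal/mol reaction energy at B3LYP-D3(BJ)/def2-SVP in the gas phase, in electronic energy, between the minima at the two ends of the path. The separated molecules show a -57.9 kcal/mol reaction energy at ωB97M-V/def2-TZVP//B3LYP-D3(BJ)/def2-SVP in the gas phase, in electronic energy, between the separate, relaxed molecules of the two sides. The blind forecast of -52.0 kcal/mol for the reaction energy in electronic energy between the separate, relaxed molecules of the two sides at ωB97M-V/def2-TZVP//B3LYP-D3(BJ)/def2-SVP in the gas phase proved 5.9 kcal/mol too high.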